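The forecaster pictured a ring closing as soon as it saw the two structures. The step runs `C/[N:2]=[C:4](\c1ccc(Br)cc1)[N:9]=[N+:8]=[N-:6]>>C[n:2]1[c:4](-c2ccc(Br)cc2)[n:9][n:8][n:6]1`. The step drawn here, read from left to right, is an azide-tetrazole ring closure.

Both sides hold the same atoms, so nothing leaves and nothing enters. On the left, N2 carries the methyl group and a double bond to C4. C4 also carries a bromophenyl group and N9, the inner end of the azide chain of N9, N8 and N6. The azide chain is drawn with a formal positive charge on N8 and a formal negative charge on N6. The bromine stands on the benzene ring, opposite the carbon bonded to C4. On the right, the molecule holds a five-membered ring and no formal charges. The members of that ring are N2, C4, N9, N8 and N6, with the methyl group still on N2 and the bromophenyl group still on C4. N2-N6 is the one new bond of the step, and it closes the ring.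

From these structures one would expect N2 to attack N6 while the azide bends at N8. The forecaster judged that bending to be the main geometric cost. The forecaster reasoned that the lone pair on N2 would point toward the azide. It assumed that closure would need no costly isomerization about the double bond. The forecaster thought the methyl group would make N2 a somewhat better nucleophile and ease closure a little. It judged the bromine too remote to have much influence on the barrier. The forecaster reasoned that forming the tetrazole ring should release much energy. It pictured a cyclic transition state with the forming bond still long. The forecaster guessed one figure for the barrier in the gas phase and one for the N2-N6 distance at the transition state. That distance should lie beyond the final single bond and inside van der Waals contact. The forecaster concluded that the transition state would be early because the new bond would be far from formed and the azide only partly bent.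

The calculation now takes these matters up one at a time. The level is ωB97M-V/def2-TZVP//B3LYP-D3(BJ)/def2-SVP in the gas phase and the energies are given in electronic energy, unless something else is named; a barrier is counted from the reactant at its lowest located minimum. The path runs in one stage. Between the two ends of the step stands a reaction energy of -23.2 kcal/mol in electronic energy between the separate, relaxed molecules of the two sides at ωB97M-V/def2-TZVP//B3LYP-D3(BJ)/def2-SVP in the gas phase. The height of the saddle point is the next question. On the geometries optimised at B3LYP-D3(BJ)/def2-SVP, the saddle point's and those of the minima on both sides, the barrier in electronic energy above the reactant at its lowest located minimum in the gas phase comes to 13.0 kcal/mol at B3LYP-D3(BJ)/def2-SVP, 12.1 kcal/mol at B3LYP/6-31G(d), 11.6 kcal/mol at B3LYP-D3(BJ)/6-31G(d), 14.3 kcal/mol at ωB97X-D/def2-SVP and 13.8 kcal/mol at ωB97M-V/def2-TZVP. The blind forecast of 23.0 kcal/mol for the barrier in electronic energy above the reactant at its lowest located minimum at ωB97M-V/def2-TZVP//B3LYP-D3(BJ)/def2-SVP in the gas phase came out 9.2 kcal/mol too high.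

Attention now moves from the energy to the ring bond, where the calculation has an N2-N6 distance of 1.35 Å at the product end of the path and an N2-N6 distance of 2.19 Å at the transition state. The forecast of 2.00 Å for N2-N6 came out 0.19 Å too short.

The remaining measures describe the electrons of the closing ring. By bond order is meant the Wiberg bond order in the IAO basis, by charge the IAO charge, at B3LYP-D3(BJ)/def2-SVP. The atom at one end of the new bond carries -0.32 e on N2 at the reactant end of the path and -0.25 e on N2 at the transition state. The atom at its other end carries -0.13 e on N6 at the reactant end of the path and -0.08 e on N6 at the transition state. How far has each changing bond come at the saddle point? The ring bond appears as N2-N6 with a bond order of 0.32, and N2-N6 stands at 23% of its change in bond order. The other bonds of the ring show C4-N9 with a bond order of 1.08, N2-C4 with a bond order of 1.73 and N8-N6 with a bond order of 2.21. The blind forecast that the transition state would be early holds: this is an early transition state.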